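Let me read the drawing first. `O=[S:9]1(=O)[CH2:3][CH:6]=[CH:5][C@@H:7]1c1ccoc1` is a ring of five atoms: S9, C3, C6, C5 and C7. S9 carries two oxygens and is bonded to both C3 and C7. C3 is a methylene end with two hydrogens. C7 carries one hydrogen and the furan ring. C6 and C5 each carry one hydrogen and share the drawn double bond.

What must change? I take the labelled reaction: `O=[S:9]1(=O)[CH2:3][CH:6]=[CH:5][C@@H:7]1c1ccoc1>>O=[S:9]=O.c1cc(/[CH:7]=[CH:5]\[CH:6]=[CH2:3])co1`. C3-S9 breaks. C7-S9 breaks. S9 leaves with its two oxygens as `O=S=O`. C3-C6 rises to a double bond. C5-C7 rises to a double bond. C6-C5 drops to a single bond. That makes five changes, and the four carbons stay joined in a chain.

Now the fork. The second path has the same list of bonds. Only the geometry of the new C5-C7 double bond differs. The Z-alkene path ends in `[CH2:3]=[CH:6]/[CH:5]=[CH:7]\c1ccoc1`, the E-alkene path in `[CH2:3]=[CH:6]/[CH:5]=[CH:7]/c1ccoc1`. I compare the two drawings. The furan ring and C6 lie on the same side of C5-C7 in the Z-alkene, on opposite sides in the E-alkene.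

What would someone say with only these drawings in hand? The forecaster reasoned that the paths would differ only in the sense in which the ring ends turn as the ring opens. The forecaster argued that the two hydrogens on C3 would make the turning at that end inconsequential. The forecaster thought that the choice would lie entirely at C7. The forecaster judged that conjugation with the new double bond would be open to the furyl group either way. The forecaster pictured the furyl group turning outward on the E-alkene path into open space. The furyl group should swing inward on the Z-alkene path, toward the hydrogens on C3 and the oxygens of the departing sulfur dioxide. The forecaster expected that the E-alkene path would have the lower barrier. The forecaster also guessed a size for the gap.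

Barriers are counted from the reactant at its lowest located minimum; unless something else is named they are given in electronic energy, in the gas phase, at ωB97M-V/def2-TZVP//B3LYP-D3(BJ)/def2-SVP. The blind forecast that the E-alkene path would have the lower barrier holds: the barrier in electronic energy above the reactant at its lowest located minimum at ωB97M-V/def2-TZVP//B3LYP-D3(BJ)/def2-SVP in the gas phase on the E-alkene path, 28.6 kcal/mol, is lower than that on the Z-alkene path, 34.1 kcal/mol. As for the size of the gap, the blind forecast of 4.0 kcal/mol for the gap by which the E-alkene path would lie below the other, both barriers taken in electronic energy above the reactant at its lowest located minimum at ωB97M-V/def2-TZVP//B3LYP-D3(BJ)/def2-SVP in the gas phase, came out 1.5 kcal/mol too small, which counts as a hit.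

Now the transition states. The bond orders are of Wiberg's kind, in the IAO basis, at B3LYP-D3(BJ)/def2-SVP.

I take the Z-alkene path. C3-S9 has covered 47% of the way to its product bond order at the Z-alkene transition state, and C7-S9 has covered 66% of the way to its product bond order. The two breaking bonds have made 57% of their change in bond order on average. This saddle point has a synchronicity of 0.84 at the Z-alkene transition state.

Then the E-alkene path. C3-S9 has covered 38% of the way to its product bond order at the E-alkene transition state, and C7-S9 has covered 63% of the way to its product bond order. C7-S9 is further along than C3-S9 at the E-alkene transition state. The two breaking bonds have made 50% of their change in bond order on average at the E-alkene transition state. This saddle point has a synchronicity of 0.76 at the E-alkene transition state. The transition state is central in both paths.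

Now the two barriers side by side. The barrier in electronic energy above the reactant at its lowest located minimum at ωB97M-V/def2-TZVP//B3LYP-D3(BJ)/def2-SVP in the gas phase of the E-alkene path lies 5.5 kcal/mol below that of the Z-alkene path. The E-alkene path is favoured over the Z-alkene path, of the paths computed.

Where do the two transition states differ? I begin with C3-S9, the bond at the methylene end. The share of its change in bond order that C3-S9 has made at the E-alkene transition state, 38%, is smaller than that at the Z-alkene transition state, 47%. Then C7-S9, the bond at the carbon with the furan ring. The share of its change in bond order that C7-S9 has made at the Z-alkene transition state, 66%, and that at the E-alkene transition state, 63%, are about the same. Over both bonds, the mean share of their change in bond order that the two breaking bonds have made at the E-alkene transition state, 50%, is smaller than that at the Z-alkene transition state, 57%. I ask the same of the balance between them. The synchronicity at the E-alkene transition state, 0.76, is smaller than that at the Z-alkene transition state, 0.84.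

Then the products. The reaction energy in electronic energy between the separate, relaxed molecules of the two sides at ωB97M-V/def2-TZVP//B3LYP-D3(BJ)/def2-SVP in the gas phase on the Z-alkene path, 15.5 kcal/mol, is higher than that on the E-alkene path, 12.8 kcal/mol.

A second pair of barriers remains. The barrier in electronic energy above the reactant at its lowest located minimum at B3LYP-D3(BJ)/def2-SVP in the gas phase on the Z-alkene path, 18.7 kcal/mol, is higher than that on the E-alkene path, 14.9 kcal/mol.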